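Student: How does the methyl group get from nitrogen to carbon in `C=NNN(C)O`, and how high is the hill it has to cross?

Tutor: Start with the drawing, `O[N:8]([NH:1][N:4]=[CH2:9])[CH3:6]>>O[N-:8]/[NH+:1]=[N:4]\[CH2:9][CH3:6]`. N8 carries three things: a hydroxyl group, the methyl carbon C6, and the neighbouring nitrogen N1. N1 bears one hydrogen and is joined to N4, and N4 is double bonded to the terminal methylene carbon C9. The chain therefore runs N8, N1, N4, C9, with C6 hanging on one end of it. In the product `[CH3:6][CH2:9]/[N:4]=[NH+:1]\[N-:8]O` the methyl group sits on the other end. C6-N8 breaks and C6-C9 forms. As drawn, N8 is left with a negative formal charge, N1 takes a positive one, the double bond now stands between N1 and N4, and C9-N4 drops to a single bond.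

Before any numbers, here is what a forecaster made of these structures alone. The forecaster reasoned that moving a saturated methyl group between two atoms that are not neighbours should be costly. It reasoned that the methyl would have to flatten and bridge a long gap, and that the charge-separated product would have nothing around it to help. The forecaster expected the product to sit above the reactant, so it guessed a late transition state. It thought that C6-N8 would loosen ahead of the closing of C6-C9, since the methyl should detach and flatten before C9 could reach it. Even so, the forecaster pictured one continuous motion over a single hill, and it expected no separable stages.

Now let us walk the computed path. Two conventions come at the outset. For the energies, the level is B3LYP-D3(BJ)/def2-SVP in the gas phase and the energies are given in electronic energy, unless something else is named; a barrier is counted from the minimum at the reactant end of the path. For the bonds, by bond order is meant the Wiberg bond order in the IAO basis, by charge the IAO charge.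

Look at where C6 stands between its two partners at the start of the stretch: 1% into the stretch of the path in which the bonds change, the electronic energy at B3LYP-D3(BJ)/def2-SVP in the gas phase stands at 24.3 kcal/mol above the minimum at the reactant end of the path; C6-C9 is 2.61 Å long (bond order 0.03), C6-N8 is 1.69 Å long (0.91).

What should you watch next? Keep your eye on the same two distances, from C6 to N8 and from C6 to C9, and go to the top of the hill. There, 55% into that stretch the energy stands at 59.6 kcal/mol; C6-C9 is 2.23 Å long (bond order 0.42), C6-N8 is 2.23 Å long (0.45).

You asked about the height of the hill. From the path's own level comes a barrier of 59.6 kcal/mol in electronic energy above the minimum at the reactant end of the path at B3LYP-D3(BJ)/def2-SVP in the gas phase. A single-point energy on the same geometries yields a barrier of 64.3 kcal/mol in electronic energy above the minimum at the reactant end of the path at ωB97M-V/def2-TZVP//B3LYP-D3(BJ)/def2-SVP in the gas phase.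

Now we can settle accounts. On the height, the blind forecast of 48.0 kcal/mol for the barrier in electronic energy above the minimum at the reactant end of the path at B3LYP-D3(BJ)/def2-SVP in the gas phase was 11.6 kcal/mol too low. As for the location of the top along the path, the blind forecast that the transition state would be late does not hold: judged by how far the bond changes have come, the transition state is central. Turning to the sequence of the two bonds to C6: the forecast that C6-N8 would change before C6-C9 along the path has the numbers leaning in its favour: they put C6-N8 slightly ahead, though not by enough on every measure for a firm call. The forecast that the path would run in one stage holds: the path has a single stage.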